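`C[C:6]#[N+:1][O-:7].COB(OC)[C:5]#[CH:4]>>COB(OC)[c:5]1[c:6](C)[n:1][o:7][cH:4]1`

`C=C[C:6]#[N+:1][O-:7].COB(OC)[C:5]#[CH:4]>>C=C[c:6]1[n:1][o:7][cH:4][c:5]1B(OC)OC`

The two reactions shown share their class: either one, taken from left to right as drawn, is a 1,3-dipolar cycloaddition of a nitrile oxide to an alkyne.

Both reactions have the same alkyne on the left-hand side, `[CH:4]#[C:5]B(OC)OC`: C4 carries hydrogen, C5 carries the boron atom with its two methoxy groups, and a triple bond joins C4 and C5. Its partner is a nitrile oxide, a chain of C6, N1 and O7 with a triple bond C6-N1, a positive formal charge on N1 and a negative one on O7: `C[C:6]#[N+:1][O-:7]` in the methyl member, `C=C[C:6]#[N+:1][O-:7]` in the vinyl member. The right-hand side of each holds one molecule, `COB(OC)[c:5]1[cH:4][o:7][n:1][c:6]1C` in the methyl member and `C=C[c:6]1[n:1][o:7][cH:4][c:5]1B(OC)OC` in the vinyl member, with a five-membered ring of C4, C5, C6, N1 and O7 and no formal charges. The new bonds, in both members, are C6-C5 and O7-C4. C6-N1 and C5-C4, drawn triple on the left-hand side, stand on the right-hand side as ring bonds. No pair of atoms joined on the left-hand side has lost its connection.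

The one group that is changed is the substituent on C6: a methyl group in the methyl member, a vinyl group in the vinyl member. On each side it sits directly on C6, an atom whose bonds change: on the left-hand side at the carbon end of the nitrile oxide, on the right-hand side on the ring carbon that carries the new bond C6-C5.

Only the level changes; the reaction energies stay electronic and in the gas phase; two reaction energies within 1.0 kcal/mol of each other are too close to call; otherwise the more negative one is named as the lower; at neither level is a structure relaxed again: reactants and products stand as optimised at B3LYP-D3(BJ)/def2-SVP; both reaction energies are defined alike: the difference between the separate, relaxed molecules of the two sides, with the left-hand side subtracted.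

At B3LYP-D3(BJ)/def2-SVP the reaction energy of the methyl member is -78.2 kcal/mol and that of the vinyl member -76.6 kcal/mol; the two differ by 1.6 kcal/mol, with the methyl member the lower.

At B3LYP-D3(BJ)/def2-TZVP, -72.4 kcal/mol is computed as the reaction energy of the methyl member, -70.1 kcal/mol as that of the vinyl member: a difference of 2.3 kcal/mol, and the methyl member lies lower.

The vinyl member's reaction energy less the methyl member's equals the energy of an exchange on paper, in which the vinyl member's reaction runs forwards and the methyl member's backwards.

The methyl member's reaction energy shifts by +5.8 kcal/mol between B3LYP-D3(BJ)/def2-SVP and B3LYP-D3(BJ)/def2-TZVP; the vinyl member's shifts by +6.5 kcal/mol: the difference goes from +1.6 kcal/mol to +2.3 kcal/mol, a change of 0.7 kcal/mol.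

The count for this class covers 245 pairs built from 172 reactions: 0.4 kcal/mol is the median size of a difference's change, 6.1 kcal/mol that of a reaction energy's shift; in eight pairs out of ten the change is 0.9 kcal/mol or less; of 156 pairs with a lower member at B3LYP-D3(BJ)/def2-SVP, that member is still the lower at B3LYP-D3(BJ)/def2-TZVP in 144, the other one in none, and the call is too close in 12; the pairs counted for the class include this pair.

If a further pair from the class is to be judged, take the difference as it stands at B3LYP-D3(BJ)/def2-SVP and use that value at B3LYP-D3(BJ)/def2-TZVP: eight pairs out of ten stay within 0.9 kcal/mol; of the 156 ranked pairs the ranking survives in 144; for a single reaction energy the median shift is 6.1 kcal/mol: at least twice a difference's 0.4 kcal/mol; the accuracy of either level is not what these counts test.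

In this pair the difference changes by 0.7 kcal/mol, within the rule's 0.9 kcal/mol; the ranking is the same both times: the methyl member lies lower at B3LYP-D3(BJ)/def2-SVP and at B3LYP-D3(BJ)/def2-TZVP.

How often such an estimate holds was counted on some computed cases of the class; for further cases it may hold less often.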